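`C[CH:8]([C:3](O)=[O:5])[NH:7]N.[OH2:4]>>C[CH:8]([OH:4])[C:3](O)([OH:5])[NH:7]N` Of the three places along the path, is the carbonyl oxygen of the acid group most negative at the transition state? As drawn, a carboxylic acid that bears a hydrazino group and a methyl group on the carbon beside the carboxyl carbon meets one water molecule. C3-N7, O5-H4 and C8-O4 form, while O4-H4 and C8-N7 break; the product is a hydroxy compound with the hydrazino group on the former carboxyl carbon. In the calculation, the reactant end of the path is one complex in which the two partners lie side by side.

The IAO charges on the named atoms, at B3LYP-D3(BJ)/def2-SVP, in e, each at the reactant end of the path, at the transition state and at the product end: C3 0.50, 0.48, 0.46; O5 -0.47, -0.68, -0.56; H4 0.33, 0.34, 0.34; O4 -0.70, -0.62, -0.53; C8 -0.05, 0.08, 0.08; N7 -0.29, -0.28, -0.33. O5 is the doubly bonded oxygen of the acid group, attached to C3, and it is drawn with the water hydrogen (the former H4) in the product; O5 is more negative at the transition state than at either end of the path: by 0.21 e than at the reactant end, by 0.12 e than at the product end. C8 is the carbon that bears the methyl group, bonded to the hydrazine nitrogen N7 on the left of the drawing and to the water oxygen O4 on the right; on the way to the transition state C8 has become more positive by 0.13 e: the largest such shift among the named atoms.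

Once more in the order reactant end of the path, transition state, product end, the bonds that change have these Wiberg orders (IAO basis, at B3LYP-D3(BJ)/def2-SVP): C3-N7 0.07, 0.79, 0.99; O5-H4 0.07, 0.19, 0.81; C8-O4 0.01, 0.30, 0.96; O4-H4 0.81, 0.67, 0.05; C8-N7 0.97, 0.35, 0.02; C3-O5 1.71, 1.25, 0.96. The hydrazino nitrogen N7 changes its carbon neighbour from C8 to the carboxyl carbon C3, and the water hydrogen H4 changes its oxygen from O4 to O5; of the bonds that form or break, C3-N7, which forms, has come furthest at the transition state, 78% of its change in bond order, and O5-H4, which forms, least, 17%. Over the bonds that form or break (C3-N7, O5-H4, C8-O4, O4-H4 and C8-N7), and not over those that only change their order, the synchronicity at the transition state comes to 0.64; at 1 all of them would have gone through the same share of their change in bond order. The Wiberg orders of an atom's own changing bonds, summed at the reactant end of the path, then at the transition state, then at the product end: O5 (O5-H4 and C3-O5): 1.78, 1.44, 1.77, with its lowest value at the transition state; C8 (C8-O4 and C8-N7): 0.98, 0.65, 0.98, with its lowest value at the transition state. Where a labelled atom with two or more changing bonds is more negative at the transition state than at either end of the path, the sum of these bonds' orders is lowest at the transition state, by 0.10 or more against both ends, in 95 of every 100 such atoms in the steps computed for this set as this one was, neither lowest nor highest by that much in 5, and highest in 0; O5 belongs to the 95 with the lowest sum at the transition state. The reacting atoms C3, O5, H4, O4, C8 and N7 form a ring of six atoms at the transition state, for which the calculation gives a barrier of 53.0 kcal/mol in electronic energy above the separated molecules at ωB97M-V/def2-TZVP//B3LYP-D3(BJ)/def2-SVP in the gas phase.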